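Look at the two molecules as they are drawn before you think about any energy. The diene is `Br/[CH:7]=[CH:4]/[CH:2]=[CH2:3]`, and its bromine sits on C7, one end of the four-carbon chain that runs C7, C4, C2, C3. The other end, C3, is a plain methylene. The second molecule is `COC(=O)[CH:9]=[CH2:1]`. Here the methyl ester group hangs on C9, and C1 is the free methylene end of the alkene.

Which bonds have to change? Follow the labels into the product `COC(=O)[C@@H:9]1[C@H:7](Br)[CH:4]=[CH:2][CH2:3][CH2:1]1`. C3-C1 forms and C7-C9 forms, so two new bonds join the methylene ends to each other and the bromine-bearing carbon to the ester-bearing carbon. Inside the old diene, C2-C4 rises to a double bond, while C3-C2 drops to a single bond and C4-C7 drops to a single bond. C1-C9 drops to a single bond as well. The product is a six-membered carbocycle with bromine and ester on neighbouring carbons.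

What does the saddle point look like? The reacting atoms form a ring of six atoms there, the diene is s-cis, and the approach is endo. That saddle point and the minima on both sides of it were optimised once, at B3LYP-D3(BJ)/def2-SVP, and every other level you will hear about is a single point on those structures.

Now the open questions. How high is the barrier, and how far does the number differ when you name another level? A word on conventions comes before any energy: the level is B3LYP-D3(BJ)/def2-SVP in the gas phase and the energies are given in electronic energy, unless something else is named; a barrier is counted from the separated molecules.

Take the shifts one level at a time. To start, set against B3LYP-D3(BJ)/def2-SVP, M06-2X/6-31G(d)//B3LYP-D3(BJ)/def2-SVP raises the barrier, counted from the separated molecules, by 3.0 kcal/mol, both in electronic energy in the gas phase. Next in line, set against B3LYP-D3(BJ)/def2-SVP, ωB97X-D/def2-SVP//B3LYP-D3(BJ)/def2-SVP raises the barrier, counted from the separated molecules, by 4.7 kcal/mol, both in electronic energy in the gas phase. With the remaining level, set against B3LYP-D3(BJ)/def2-SVP, ωB97M-V/def2-TZVP//B3LYP-D3(BJ)/def2-SVP raises the barrier, counted from the separated molecules, by 7.5 kcal/mol, both in electronic energy in the gas phase.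

And the barriers themselves? At the geometry's own level the calculation finds a 9.2 kcal/mol barrier in electronic energy above the separated molecules at B3LYP-D3(BJ)/def2-SVP in the gas phase. The second level yields a 12.2 kcal/mol barrier in electronic energy above the separated molecules at M06-2X/6-31G(d)//B3LYP-D3(BJ)/def2-SVP in the gas phase. From the third comes a 13.9 kcal/mol barrier in electronic energy above the separated molecules at ωB97X-D/def2-SVP//B3LYP-D3(BJ)/def2-SVP in the gas phase. The fourth returns a 16.7 kcal/mol barrier in electronic energy above the separated molecules at ωB97M-V/def2-TZVP//B3LYP-D3(BJ)/def2-SVP in the gas phase.

What about the reaction energy of this ring closure? You get a -48.9 kcal/mol reaction energy in electronic energy between the separate, relaxed molecules of the two sides at B3LYP-D3(BJ)/def2-SVP in the gas phase. Then comes a -53.7 kcal/mol reaction energy in electronic energy between the separate, relaxed molecules of the two sides at M06-2X/6-31G(d)//B3LYP-D3(BJ)/def2-SVP in the gas phase. After that you have a -54.9 kcal/mol reaction energy in electronic energy between the separate, relaxed molecules of the two sides at ωB97X-D/def2-SVP//B3LYP-D3(BJ)/def2-SVP in the gas phase. The list ends with a -49.0 kcal/mol reaction energy in electronic energy between the separate, relaxed molecules of the two sides at ωB97M-V/def2-TZVP//B3LYP-D3(BJ)/def2-SVP in the gas phase.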